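`C[C:5](C)=[N:2][NH:4][C:3](=O)O`

Two methyl groups sit on C5, a carboxyl group sits on N4, and N2 stands between C5 and N4 in the step `C[C:5](C)=[N:2][NH:4][C:3](=O)O>>C[C:5](C)=[N+:2]([C:3](=O)O)[NH-:4]`. A class means here the same pattern of bonds that form, break or change their order, between the same elements; its members are steps of two public data sets, computed anew.

The reactant `C[C:5](C)=[N:2][NH:4][C:3](=O)O` is the hydrazone of acetone whose outer nitrogen carries a carboxylic acid group. Its heavy-atom backbone runs as a chain through C5, N2, N4 and C3, with a double bond between C5 and N2 and single bonds along the rest of the chain. C5 bears no hydrogen: its three neighbours are the two methyl carbons and N2. N2 also bears no hydrogen and has two neighbours, C5 and N4. N4 has three neighbours: N2, C3 and one hydrogen. C3 is the carbon of the carboxyl group; besides N4 it holds one doubly bonded oxygen and one hydroxyl group. No atom of the reactant bears a formal charge, and neither structure holds a ring.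

The drawn change is a shift of the carboxyl group between two neighbouring nitrogen atoms. N4-C3 breaks and C3-N2 forms, while the nitrogen-nitrogen bond remains. C3 carries both its oxygens with it, and no hydrogen changes its atom. The double bond between C5 and N2 is drawn on both sides of the reaction. In the product `C[C:5](C)=[N+:2]([NH-:4])[C:3](=O)O`, N2 bears the carboxyl group and a formal positive charge, and N4, now bonded to N2 and one hydrogen, bears a formal negative charge. The two formal charges stand on neighbouring atoms, and the molecule as a whole is neutral.

The geometries come from B3LYP-D3(BJ)/def2-SVP; the barriers, electronic energies in the gas phase, count from the minimum at the reactant end of the path. +0.6 kcal/mol: by so much this step's barrier moves from B3LYP/def2-SVP, 62.0 kcal/mol, to B3LYP-D3(BJ)/def2-SVP, 62.6 kcal/mol. Among the 59 steps of its class computed alike the median move is +0.3 kcal/mol; between -0.6 kcal/mol and +0.7 kcal/mol lie eight of ten: this step lies inside that span. Between B3LYP/def2-SVP and B3LYP-D3(BJ)/def2-SVP the class's median move is small, +0.3 kcal/mol: on a next step of this class computed alike it is the allowance that counts: 0.9 kcal/mol around the barrier at B3LYP/def2-SVP with the median added, as in eight of ten or more of these steps. For this step too the sum came within the allowance: 62.3 kcal/mol, 0.3 kcal/mol from its barrier at B3LYP-D3(BJ)/def2-SVP; without the median added the miss is 0.6 kcal/mol; this step is itself among the 59 steps counted.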